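The bonds to be made in `CC(=O)[CH:5]=[N+:2]=[N-:7].Clc1ccccc1C[C:4]#[CH:1]>>CC(=O)[C@@H:5]1[N:2]=[N:7][CH:1]=[C:4]1Cc1ccccc1Cl` are C5-C4 and N7-C1. The step drawn here, read from left to right, is a 1,3-dipolar cycloaddition of a diazo compound to an alkyne. In the diazo compound `CC(=O)[CH:5]=[N+:2]=[N-:7]`, C5 bears one hydrogen and the acetyl group, N2 is the central atom of the chain C5, N2, N7, and N7 stands at the end of that chain. As drawn, N2 carries the formal positive charge and N7 the formal negative charge. In the alkyne `Clc1ccccc1C[C:4]#[CH:1]`, C1 is the terminal carbon with its hydrogen, and C4 bears a methylene group that leads on to a benzene ring with a chlorine atom next to the point of attachment. Further bonds differ between the two sides of the drawing: C5-N2, double on the left, drops to a single bond, and C4-C1 is triple on the left and double on the right. N2-N7 is drawn double on both sides. The product `CC(=O)[C@@H:5]1[N:2]=[N:7][CH:1]=[C:4]1Cc1ccccc1Cl` has a ring of five atoms. Read round it, the ring runs from C5 to N2, N7, C1, C4 and back to C5, and every ring atom is formally neutral. C5 is now bound to the substituted alkyne carbon C4, and N7 to the terminal carbon C1, while C5 still holds its hydrogen and the acetyl group and C4 keeps the methylene group.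

The reaction can now be followed along its path by way of the atom pairs C5, C4 and N7, C1. Here the level is B3LYP-D3(BJ)/def2-SVP in the gas phase, energies are told in electronic energy and a barrier is measured from the complex of the two partners, save where something else is named. By bond order is meant the Wiberg bond order in the IAO basis, by charge the IAO charge. At these two atom pairs, the calculation finds that the point at 25% of the stretch of the path in which the bonds change has an electronic energy at B3LYP-D3(BJ)/def2-SVP in the gas phase of 20.5 kcal/mol above the complex of the two partners, with 2.41 Å for C5-C4 (bond order 0.18), 2.27 Å for N7-C1 (0.22). Where on the path does the transition state lie? The transition state lies at 34% of the stretch of the path in which the bonds change. The computed transition state has a 21.6 kcal/mol barrier in electronic energy above the complex of the two partners at B3LYP-D3(BJ)/def2-SVP in the gas phase. Next to it stands a 24.5 kcal/mol barrier in electronic energy above the complex of the two partners at ωB97M-V/def2-TZVP//B3LYP-D3(BJ)/def2-SVP in the gas phase. How far have the forming bonds come at the transition state? The two forming bonds have made 28% of their change in bond order at the transition state, on average: by that measure (under 40% early, over 60% late) it is early; where it lies on the way, in per cent of the stretch, is another measure. And do C5-C4 and N7-C1 change together or one after the other? Along the path C5-C4 and N7-C1 change together. C5-C4 has made half of its change by 50% of the stretch of the path in which the bonds change, and N7-C1 has made half of its change by 51% of that stretch. Along the path the bonds change in one stage. Back at C5 and C4, and at N7 and C1, the point at 75% of the stretch of the path in which the bonds change has an electronic energy at B3LYP-D3(BJ)/def2-SVP in the gas phase of 5.9 kcal/mol below the complex of the two partners, with 1.82 Å for C5-C4 (bond order 0.80), 1.78 Å for N7-C1 (0.83). At 75% of that stretch the path is not yet at its end: the energy there lies 34.2 kcal/mol above the minimum at the product end of the path. The step has a reaction energy that comes to -40.1 kcal/mol in electronic energy between the minima at the two ends of the path at B3LYP-D3(BJ)/def2-SVP in the gas phase.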